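`C[C:2]#[C:9][CH2:6][N@@+:4](C)(c1ccc([N+](=O)[O-])cc1)[O-:7]`

A methyl group, a phenyl ring with a nitro group para to the nitrogen, and the oxygen O7 sit on the nitrogen N4 of the reactant, and a methyl group sits on the alkyne carbon C2: `C[C:2]#[C:9][CH2:6][N@@+:4](C)(c1ccc([N+](=O)[O-])cc1)[O-:7]>>C[C:2](=[C:9]=[CH2:6])[O:7][N:4](C)c1ccc([N+](=O)[O-])cc1`. As drawn, from left to right, this step is a [2,3] shift of propargylamine N-oxides to O-allenyl hydroxylamines. The reactant is an amine oxide with an alkyne in its side chain. The methylene carbon C6 is the fourth group on N4. N4 has a formal positive charge and O7 a formal negative charge. C6 carries two hydrogens and links N4 to the alkyne carbon C9. C9 has no hydrogen and no substituent, and its only neighbours are C6 and C2, to which it is triple-bonded. One bond forms and one breaks. C2-O7 forms, joining the oxygen to the methyl-bearing end of the alkyne. C6-N4 breaks, which detaches the methylene carbon from the nitrogen. In the carbon chain, C9-C6 rises to a double bond, and C2-C9 goes from the triple bond of the left side to a double bond on the right. What is new in the product is an allene, with C2, C9 and C6 in a row and a terminal methylene group at C6. C2 now bears its methyl group and O7, which links it to N4. N4 now has three groups and no formal charge, and O7 has no formal charge either. In the steps of this class one molecule passes through the saddle point; either barrier is a height above the reactant at its lowest located minimum; energies, harmonic frequencies and geometries are from B3LYP-D3(BJ)/def2-SVP, gas phase. The zero-point energy is the vibrational energy left at absolute zero; the saddle point's share less the starting point's is added to the electronic barrier. This step has an electronic barrier of 11.2 kcal/mol; with zero-point energy it stands at 9.5 kcal/mol: a correction of -1.7 kcal/mol. A median correction of -1.7 kcal/mol comes from 36 counted steps of the class; the range -1.8 kcal/mol to -1.6 kcal/mol covers four of five; the step told here lies inside that range. With 1.7 kcal/mol taken off, the electronic barrier met the barrier with zero-point energy within 0.1 kcal/mol in at least four of five counted steps; the same serves for a further step of the class. On this step the rule predicts 9.5 kcal/mol, the calculation finds 9.5 kcal/mol, 0.0 kcal/mol away, inside the margin.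

How often such an estimate holds was counted on some computed cases of the class; for further cases it may hold less often.

B3LYP-D3(BJ)/def2-SVP puts this step's electronic barrier too low: on the same geometries ωB97M-V/def2-TZVP gives 19.1 kcal/mol.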